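Let us put the step on the board and read it slowly: `C1C[N+:8]([O-:1])=[CH:9]C1.CC/[CH:3]=[N:6]/C>>CC[C@H:3]1[C@H:9]2CCC[N:8]2[O:1][N:6]1C`. On the left, N8 carries a formal positive charge and O1, bonded to it, a formal negative charge. N8 is double-bonded to C9, which bears one hydrogen, and three methylene groups close a ring through these two atoms. In the imine, C3 bears an ethyl group and one hydrogen, N6 bears a methyl group, and a double bond joins C3 to N6. Two bonds form, C9-C3 and O1-N6. C9-N8 drops to a single bond, and C3-N6 drops to a single bond. The product holds two five-membered rings that share one bond.

The step drawn here, read from left to right, is a 1,3-dipolar cycloaddition of a nitrone to an imine. This way round is one of two ways in which these two partners could add; calculation alone does not settle which way such partners take in an experiment.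

Now, how high is the way over? And when we say "the barrier" of this one saddle point, which number do we mean? We need a convention to begin with: unless the sentence names something else, read every energy as electronic energy at ωB97M-V/def2-TZVP on geometries from B3LYP-D3(BJ)/def2-SVP in the gas phase and every barrier as measured from the separated molecules. On that footing, the calculation places the endo saddle point at a barrier of 25.6 kcal/mol in electronic energy above the separated molecules at ωB97M-V/def2-TZVP//B3LYP-D3(BJ)/def2-SVP in the gas phase.

Let us keep that saddle point and change the kind of energy, one step at a time. With zero-point energy we have a barrier of 27.3 kcal/mol in electronic energy with zero-point energy above the separated molecules at ωB97M-V/def2-TZVP//B3LYP-D3(BJ)/def2-SVP in the gas phase. Enthalpy comes next, and we write down a barrier of 26.6 kcal/mol in enthalpy above the separated molecules at ωB97M-V/def2-TZVP//B3LYP-D3(BJ)/def2-SVP in the gas phase.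

Then we turn to free energy. The free energy of activation is the difference in free energy between the saddle point and the separated molecules, the quantity that enters the exponent of transition-state theory. The harmonic treatment brings us to a barrier of 40.6 kcal/mol in free energy (harmonic, 1 atm) above the separated molecules at ωB97M-V/def2-TZVP//B3LYP-D3(BJ)/def2-SVP in the gas phase. Handling the low modes after Grimme, we arrive at a barrier of 40.9 kcal/mol in free energy (low modes after Grimme, 1 atm) above the separated molecules at ωB97M-V/def2-TZVP//B3LYP-D3(BJ)/def2-SVP in the gas phase. Now we change the standard state. The harmonic treatment then yields a barrier of 38.7 kcal/mol in free energy (harmonic, 1 M) above the separated molecules at ωB97M-V/def2-TZVP//B3LYP-D3(BJ)/def2-SVP in the gas phase. The low-mode treatment yields a barrier of 39.0 kcal/mol in free energy (low modes after Grimme, 1 M) above the separated molecules at ωB97M-V/def2-TZVP//B3LYP-D3(BJ)/def2-SVP in the gas phase.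

What happens if we hold the geometries and change the method? The barrier in electronic energy above the separated molecules in the gas phase, always with the saddle point and the minima on both sides as optimised at B3LYP-D3(BJ)/def2-SVP, comes to 19.5 kcal/mol at B3LYP-D3(BJ)/def2-SVP, 19.3 kcal/mol at B3LYP-D3(BJ)/6-31G(d), 17.8 kcal/mol at PBE0-D3(BJ)/def2-SVP, 22.7 kcal/mol at PBE0-D3(BJ)/def2-TZVP and 25.6 kcal/mol at ωB97M-V/def2-TZVP. We can take these one at a time against the level of the geometries. First the other basis set on the same functional: in electronic energy in the gas phase, the change from B3LYP-D3(BJ)/def2-SVP to B3LYP-D3(BJ)/6-31G(d)//B3LYP-D3(BJ)/def2-SVP moves the barrier, counted from the separated molecules, by 0.2 kcal/mol: the two values count as about the same. Then the other functional: in electronic energy in the gas phase, the change from B3LYP-D3(BJ)/def2-SVP to PBE0-D3(BJ)/def2-SVP//B3LYP-D3(BJ)/def2-SVP lowers the barrier, counted from the separated molecules, by 1.7 kcal/mol. And for that functional on its other basis set, in electronic energy in the gas phase, the change from B3LYP-D3(BJ)/def2-SVP to PBE0-D3(BJ)/def2-TZVP//B3LYP-D3(BJ)/def2-SVP raises the barrier, counted from the separated molecules, by 3.2 kcal/mol.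

Let us surround the molecules with a continuum as well. For the polar nitrile solvent, going from the gas phase to a conductor-like polarizable continuum model of acetonitrile at B3LYP-D3(BJ)/def2-SVP, in electronic energy, raises the barrier, counted from the separated molecules, by 2.2 kcal/mol, while going from the gas phase to the SMD (solvation model based on density) continuum model of acetonitrile at B3LYP-D3(BJ)/def2-SVP, in electronic energy, raises the barrier, counted from the separated molecules, by 2.1 kcal/mol. For the aromatic solvent, going from the gas phase to a conductor-like polarizable continuum model of toluene at B3LYP-D3(BJ)/def2-SVP, in electronic energy, raises the barrier, counted from the separated molecules, by 1.3 kcal/mol, while going from the gas phase to the SMD (solvation model based on density) continuum model of toluene at B3LYP-D3(BJ)/def2-SVP, in electronic energy, raises the barrier, counted from the separated molecules, by 2.1 kcal/mol.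

And where does the step lead? The step has a reaction energy of 9.7 kcal/mol in electronic energy between the minima at the two ends of the path at ωB97M-V/def2-TZVP//B3LYP-D3(BJ)/def2-SVP in the gas phase. The path also shows a reaction energy of 16.1 kcal/mol in electronic energy between the minima at the two ends of the path at B3LYP-D3(BJ)/def2-SVP in the gas phase.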